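The bonds to name carry their atom labels in `CC(C)(C)[C:8]1=[CH:7][N:9](C)[C:3](=[O:2])[C:4]1=O>>CC(C)(C)[C:8](/[CH:7]=[N:9]/C)=[C:4]=O.[C-:3]#[O+:2]`. The step drawn here, read from left to right, is a loss of carbon monoxide from a pyrrole-2,3-dione to an imidoylketene. N9-C3 and C3-C4 are the two bonds that break, and the drawing has none that forms. The reactant is a five-membered ring of N9, C3, C4, C8 and C7. N9 carries a methyl group and is the amide nitrogen of the C3 carbonyl, whose oxygen is O2. C4 is a ketone carbon joined to C3 and C8. C8 bears a tert-butyl group and a double bond to C7, and C7 carries one hydrogen. With both its ring bonds broken, C3 departs with O2 as carbon monoxide, drawn with a triple bond, a negative charge on C3 and a positive charge on O2. C8-C7 drops to a single bond. N9-C7 rises to a double bond, which makes an imine in an open chain. C4-C8 rises to a double bond, and C4 is then the middle carbon of the ketene unit, between C8 and its oxygen. Each barrier stands above the reactant at its lowest located minimum; the level is B3LYP-D3(BJ)/def2-SVP throughout, and the kind of energy is electronic; nothing was optimised in a solvent model: the gas-phase geometries are kept, and the energy in such a model is computed on them as they are. For this step the calculation gives a barrier of 53.6 kcal/mol in a conductor-like polarizable continuum model of acetonitrile and of 55.0 kcal/mol in the SMD (solvation model based on density) continuum model of acetonitrile, a shift of +1.4 kcal/mol with the change of model. In the class as counted, 245 steps, a median shift of +1.6 kcal/mol is found, and a span of +1.3 kcal/mol to +1.9 kcal/mol for eight of ten; this step is one of the counted; it lies within that span. When a further step of the class is taken up, the barrier in the conductor-like model of acetonitrile plus 1.6 kcal/mol serves as the estimate of the one in the SMD model of acetonitrile; that estimate has a margin of 0.3 kcal/mol, the span's greatest distance from the median; the margin takes up the spread of the shift: how near a continuum model comes to a real solvent is another matter. Taking this step as the case, 53.6 kcal/mol plus 1.6 kcal/mol is 55.2 kcal/mol, and the calculation in the SMD model of acetonitrile has 55.0 kcal/mol, and that leaves 0.2 kcal/mol, inside the margin; without the 1.6 kcal/mol of the rule the gap is 1.4 kcal/mol.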